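Here is what we have on the board: `C/[C:6]([CH3:7])=[C:5](\c1ccccc1)[CH:9]=[O:4]>>C[C:6](=[CH2:7])/[C:5](c1ccccc1)=[CH:9]\[OH:4]`. The forecaster thought at once of a hydrogen moving inside one molecule, from the methyl carbon C7 over to the oxygen O4, in a single cyclic move. As drawn, from left to right, this step is a [1,5] sigmatropic shift of hydrogen from a methyl group, cis to the carbonyl group, to the oxygen of an enone or enal, giving a dienol.

Let us read the drawing slowly. In the reactant, C6 carries two methyl groups, and C7 is one of them. C5 carries the phenyl ring and the aldehyde carbon C9, and C9 carries O4. The step breaks H7-C7 and forms H7-O4. Along the chain, C7-C6 rises to a double bond and C5-C9 rises to a double bond, while C6-C5 and C9-O4 each drop to a single bond. So C7 ends up as a methylene end and O4 as a hydroxyl oxygen.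

The forecaster judged the dienol to be the less stable tautomer, because the aldehyde carbon-oxygen double bond should be worth more than what replaces it. It reasoned that the step would therefore run uphill. The forecaster argued that the climb would have to pay for distorting a methyl carbon-hydrogen bond and for bending the planar enal framework into a ring. The forecaster concluded that the transition state should resemble the product, since the step should be uphill. It reasoned that the hydrogen would already stand closer to oxygen than to carbon. The breaking bond should be stretched well beyond its normal length, and the forming bond should be only modestly longer than in the final hydroxyl.

Now we turn to the calculation. Here the level is PBE0-D3(BJ)/def2-TZVP//B3LYP-D3(BJ)/def2-SVP in the gas phase, energies are told in electronic energy and a barrier is measured from the minimum at the reactant end of the path, save where something else is named. We begin with the two ends of the path, where the calculation has a 6.6 kcal/mol reaction energy at PBE0-D3(BJ)/def2-TZVP//B3LYP-D3(BJ)/def2-SVP in the gas phase, in electronic energy, between the minima at the two ends of the path. For the climb itself we have a barrier of 24.4 kcal/mol at PBE0-D3(BJ)/def2-TZVP//B3LYP-D3(BJ)/def2-SVP in the gas phase, in electronic energy, above the minimum at the reactant end of the path. The blind forecast of 39.0 kcal/mol for the barrier in electronic energy above the minimum at the reactant end of the path at PBE0-D3(BJ)/def2-TZVP//B3LYP-D3(BJ)/def2-SVP in the gas phase turned out 14.6 kcal/mol too high.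

Next we look at the saddle point, starting on the carbon side. The methyl group begins with an H7-C7 distance of 1.10 Å at the reactant end of the path, and the optimised structure of the saddle point has an H7-C7 distance of 1.39 Å at the transition state. The forecast of 1.42 Å for H7-C7 turned out 0.03 Å too long, which counts as a hit. On the oxygen side, the path ends with an H7-O4 distance of 0.97 Å at the product end of the path and passes through an H7-O4 distance of 1.25 Å at the transition state. The forecast of 1.22 Å for H7-O4 turned out 0.03 Å too short, which counts as a hit. The motion across the saddle point appears as a single imaginary frequency of 1744i cm-1. Of the stretching of the two forming and breaking bonds in the imaginary mode, H7-O4 makes up 53%.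

Now the electrons. Bond orders are Wiberg bond orders in the IAO basis and charges are IAO charges, at B3LYP-D3(BJ)/def2-SVP. Along the carbon frame we find a C7-C6 bond order of 1.38 at the transition state, a C5-C9 bond order of 1.37 and a C6-C5 bond order of 1.31. The carbonyl group shows a C9-O4 bond order of 1.44. For the migrating hydrogen, we put two points of its journey side by side: H7 with a charge of 0.16 e at the reactant end of the path and H7 with a charge of 0.27 e at the transition state. The carbon it departs from has C7 with a charge of -0.39 e at the reactant end of the path and C7 with a charge of -0.45 e at the transition state. The oxygen that receives it has O4 with a charge of -0.40 e at the reactant end of the path and O4 with a charge of -0.41 e at the transition state.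

How far have the two bonds to hydrogen come at the saddle point? The carbon end shows an H7-C7 bond order of 0.43 and the oxygen end an H7-O4 bond order of 0.42. H7-C7 has covered 55% of the way to its product bond order, and H7-O4 has covered 51% of the way to its product bond order. On average the two forming and breaking bonds stand at 53% of their change in bond order. The calculation also has a synchronicity of 0.96 at the transition state. H7-C7 and H7-O4 are about equally far along at the transition state. The path has a single stage. The blind forecast that the transition state would be late does not hold: this is a central transition state.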